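`Cc1cc(-c2ncco2)c[c:4]([N:2]=[N+:8]=[N-:3])[n:1]1`

What is the barrier of the step below, and what does the number depend on? The azide group sits on C4 of a pyridine ring, and C4 is bonded to the ring nitrogen N1. The carbon on the other side of N1 carries a methyl group, and the ring carbon across from N1 carries an oxazole ring. The azide chain runs N2, N8, N3, with N2 on C4, N3 at the free end, a formal plus charge on N8 and a formal minus charge on N3. The step as drawn is `Cc1cc(-c2ncco2)c[c:4]([N:2]=[N+:8]=[N-:3])[n:1]1>>Cc1cc(-c2ncco2)c[c:4]2[n:2][n:8][n:3][n:1]12`. Closing the chain onto the ring takes a bond between N3 and N1, and N1-N3 forms in this step. The product carries a new five-membered ring fused to the pyridine ring, and it has no formal charges. The step drawn here, read from left to right, is an azide-tetrazole ring closure.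

How high is the saddle point on the way there? How does its height move from one kind of energy to the next? From which point is it counted?

For this step, here the level is ωB97M-V/def2-TZVP//B3LYP-D3(BJ)/def2-SVP in the gas phase, energies are told in electronic energy and a barrier is measured from the reactant at its lowest located minimum, save where something else is named. The calculation finds a barrier of 19.5 kcal/mol above the reactant at its lowest located minimum, in electronic energy at ωB97M-V/def2-TZVP//B3LYP-D3(BJ)/def2-SVP in the gas phase. With zero-point energy included, the saddle point stands at a barrier of 19.0 kcal/mol above the reactant at its lowest located minimum, in electronic energy with zero-point energy at ωB97M-V/def2-TZVP//B3LYP-D3(BJ)/def2-SVP in the gas phase. Enthalpy comes next, at a barrier of 18.4 kcal/mol above the reactant at its lowest located minimum, in enthalpy at ωB97M-V/def2-TZVP//B3LYP-D3(BJ)/def2-SVP in the gas phase. Going from electronic energy to enthalpy at B3LYP-D3(BJ)/def2-SVP in the gas phase lowers the barrier, counted from the reactant at its lowest located minimum, by 1.1 kcal/mol.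

The free energy of activation is the difference in free energy between the saddle point and the reactant, the quantity that enters the rate constant of the step. Taking the vibrations as harmonic gives a barrier of 20.0 kcal/mol above the reactant at its lowest located minimum, in free energy (harmonic, 1 atm) at ωB97M-V/def2-TZVP//B3LYP-D3(BJ)/def2-SVP in the gas phase. Going from electronic energy to free energy (harmonic, 1 atm) at B3LYP-D3(BJ)/def2-SVP in the gas phase moves the barrier, counted from the reactant at its lowest located minimum, by 0.5 kcal/mol: the two values count as about the same. A separate treatment of the low modes leads to a barrier of 19.7 kcal/mol above the reactant at its lowest located minimum, in free energy (low modes after Grimme, 1 atm) at ωB97M-V/def2-TZVP//B3LYP-D3(BJ)/def2-SVP in the gas phase. The standard state comes last, and the harmonic treatment stands at a barrier of 20.0 kcal/mol above the reactant at its lowest located minimum, in free energy (harmonic, 1 M) at ωB97M-V/def2-TZVP//B3LYP-D3(BJ)/def2-SVP in the gas phase. The low-mode treatment there stands at a barrier of 19.7 kcal/mol above the reactant at its lowest located minimum, in free energy (low modes after Grimme, 1 M) at ωB97M-V/def2-TZVP//B3LYP-D3(BJ)/def2-SVP in the gas phase.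

All reacting atoms belong to one molecule. Another starting point is the end of the path itself, which carries a barrier of 19.5 kcal/mol above the minimum at the reactant end of the path, in electronic energy at ωB97M-V/def2-TZVP//B3LYP-D3(BJ)/def2-SVP in the gas phase.

Where does the step lead? The step has a -6.3 kcal/mol reaction energy between the minima at the two ends of the path, in electronic energy at ωB97M-V/def2-TZVP//B3LYP-D3(BJ)/def2-SVP in the gas phase. The step also has a -1.3 kcal/mol reaction energy between the minima at the two ends of the path, in electronic energy at B3LYP-D3(BJ)/def2-SVP in the gas phase.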